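I start from the bonds in `[H]/N=[C:3](/C)[NH2:1].C/[N:9]=[CH:7]/O>>[H]/N=[C:3](/C)[N:9](C)[C@H:7](O)[NH2:1]`: C7-N1 and N9-C3 have to form, and C3-N1 has to break. C7-N9 drops to a single bond. I read the left side. N1 is the nitrogen of the amino group on C3, and C3 also carries a methyl group and a doubly bonded nitrogen. C7 carries a hydroxyl group and a hydrogen, and N9 carries a methyl group. On the right, N9 is bonded to C3, C7 and its methyl group, and C7 holds the hydroxyl group and N1. So N1 has moved from C3 to C7, and N9 has taken its place on C3.

At the saddle point the reacting atoms form a ring of four atoms: C3, N1, C7 and N9. That saddle point and the minima on both sides were optimised at B3LYP-D3(BJ)/def2-SVP, and I keep those geometries throughout. Each other level is a single point on them. Two things are open. How high is the barrier at the geometry's own level? And how far does the number differ at each of the other levels?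

I fix the convention now. Unless something else is named, an energy here is an electronic energy at B3LYP-D3(BJ)/def2-SVP in the gas phase, and a barrier is counted from the separated molecules. For this step the calculation gives a barrier in electronic energy above the separated molecules at B3LYP-D3(BJ)/def2-SVP in the gas phase that comes to 49.6 kcal/mol.

Next I strip off the dispersion term and keep the basis set. That single point yields a barrier in electronic energy above the separated molecules at B3LYP/def2-SVP//B3LYP-D3(BJ)/def2-SVP in the gas phase that comes to 56.6 kcal/mol. At B3LYP-D3(BJ)/def2-SVP, in electronic energy, the D3(BJ) dispersion term lowers the barrier, counted from the separated molecules, by 6.9 kcal/mol.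

Now I change functional and basis set in one move. On the same structures I get a barrier in electronic energy above the separated molecules at M06-2X/def2-TZVP//B3LYP-D3(BJ)/def2-SVP in the gas phase that comes to 52.9 kcal/mol. Set against B3LYP-D3(BJ)/def2-SVP, M06-2X/def2-TZVP//B3LYP-D3(BJ)/def2-SVP raises the barrier, counted from the separated molecules, by 3.3 kcal/mol, both in electronic energy in the gas phase.

One more level remains on my list. The single point there returns a barrier in electronic energy above the separated molecules at ωB97M-V/def2-TZVP//B3LYP-D3(BJ)/def2-SVP in the gas phase that comes to 52.3 kcal/mol. Set against B3LYP-D3(BJ)/def2-SVP, ωB97M-V/def2-TZVP//B3LYP-D3(BJ)/def2-SVP raises the barrier, counted from the separated molecules, by 2.7 kcal/mol, both in electronic energy in the gas phase.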